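Which bond closes the ring in this step, and what does the path to it look like?

Start with the drawing: `C/[N:4]=[CH:2]/[CH-:3][N+:7]#[C:8]c1ccc(C(F)(F)F)cc1>>C[n:4]1[cH:2][cH:3][n:7][c:8]1-c1ccc(C(F)(F)F)cc1`. At one end of the chain, N4 carries a methyl group and a double bond to C2, which holds one hydrogen. C2 is joined to C3, a carbon with one hydrogen and a formal negative charge. Next along the chain comes N7, with a formal positive charge and a triple bond to C8, and C8 carries a benzene ring with a trifluoromethyl group at the opposite ring position.

As drawn, from left to right, this step is a ring closure of a C-imidoyl nitrile ylide to an imidazole.

The product holds a five-membered ring. The one bond drawn as new is C8-N4, so N4 and C8 have to meet. No bond breaks as drawn. In the ring of the product, C3-C2 gains double-bond character, while in the Kekulé form C8-N7 drops from a triple to a double bond and C2-N4 from a double to a single bond.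

That leaves open questions for the path. How close are N4 and C8 at the transition state? The optimised structure, a saddle point with a single imaginary frequency of 112i cm-1, has C8-N4 at 2.64 Å at the transition state, against C8-N4 at 1.38 Å at the product end of the path.

Distance is one measure, and bond order is another. Charges are IAO charges and bond orders are Wiberg bond orders in the IAO basis, at B3LYP-D3(BJ)/def2-SVP. How far has the new bond come? The calculation finds C8-N4 with a bond order of 0.16 at the transition state, and C8-N4 has covered 7% of the way to its product bond order. What about the bonds along the chain? Here the saddle point has C3-C2 with a bond order of 1.21, C8-N7 with a bond order of 2.17 and C2-N4 with a bond order of 1.72. The saddle point is early.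

Now for the energy: how high is the climb, and where does the step end? Energies are given in electronic energy at PBE0-D3(BJ)/def2-SVP//B3LYP-D3(BJ)/def2-SVP in the gas phase and a barrier is counted from the reactant at its lowest located minimum, unless something else is named. The climb comes out as a barrier of 1.3 kcal/mol above the reactant at its lowest located minimum, in electronic energy at PBE0-D3(BJ)/def2-SVP//B3LYP-D3(BJ)/def2-SVP in the gas phase. The step closes with a reaction energy that comes to -65.9 kcal/mol between the reactant and the product, each at its lowest located minimum, in electronic energy at PBE0-D3(BJ)/def2-SVP//B3LYP-D3(BJ)/def2-SVP in the gas phase.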